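The step under study is `C[C:3]1(C)[S:5][CH:2]=[CH:1][CH:7]=[C:4]1c1cccc([N+](=O)[O-])c1>>C[C:3](C)=[C:4](c1cccc([N+](=O)[O-])c1)/[CH:7]=[CH:1]\[CH:2]=[S:5]`. On the left stands a six-membered ring of five carbons and one sulfur. The sulfur S5 is bonded to C3, the saturated ring carbon, which carries two methyl groups, and to C2, which carries one hydrogen. Next to C3 stands C4, which carries a phenyl ring with a nitro group in the meta position. The two ring double bonds are C1-C2 and C4-C7, joined through the single bond C7-C1.

The step drawn here, read from left to right, is a six-electron ring opening of a 2H-thiopyran, in which the bond from sulfur to the saturated ring carbon breaks, to an open-chain thiocarbonyl compound with a cis middle double bond.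

One bond breaks, S5-C3. In the same step, S5-C2, C3-C4 and C7-C1 each rise to a double bond, while C4-C7 and C1-C2 each drop to a single bond. In the open chain, C4 still bears the aryl ring, C3 still bears both methyl groups, and S5 stands at the end of the chain as the sulfur of the thiocarbonyl group.

The saddle point of this step and the minima on both sides were optimised at B3LYP-D3(BJ)/def2-SVP, and every other level here is a single point on those geometries. How high is the barrier at that level? What do the two single-point levels give for this one saddle point, and how far does each stand from the geometry's own level?

The level is B3LYP-D3(BJ)/def2-SVP in the gas phase and the energies are given in electronic energy, unless something else is named; a barrier is counted from the reactant at its lowest located minimum. The calculation gives the ring opening a barrier of 22.7 kcal/mol in electronic energy above the reactant at its lowest located minimum at B3LYP-D3(BJ)/def2-SVP in the gas phase. A single point on the optimised structures yields a barrier of 22.0 kcal/mol in electronic energy above the reactant at its lowest located minimum at B3LYP-D3(BJ)/6-31G(d)//B3LYP-D3(BJ)/def2-SVP in the gas phase. The second single point comes to a barrier of 23.0 kcal/mol in electronic energy above the reactant at its lowest located minimum at B3LYP-D3(BJ)/def2-TZVP//B3LYP-D3(BJ)/def2-SVP in the gas phase.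

Now the reaction energies. The passage from the ring to the open chain carries a 16.2 kcal/mol reaction energy in electronic energy between the separate, relaxed molecules of the two sides at B3LYP-D3(BJ)/def2-SVP in the gas phase. The first single point assigns it a 13.8 kcal/mol reaction energy in electronic energy between the separate, relaxed molecules of the two sides at B3LYP-D3(BJ)/6-31G(d)//B3LYP-D3(BJ)/def2-SVP in the gas phase. The second assigns it a 14.9 kcal/mol reaction energy in electronic energy between the separate, relaxed molecules of the two sides at B3LYP-D3(BJ)/def2-TZVP//B3LYP-D3(BJ)/def2-SVP in the gas phase.

Now the shifts of the barrier, in the same order of levels. Going from B3LYP-D3(BJ)/def2-SVP to B3LYP-D3(BJ)/6-31G(d)//B3LYP-D3(BJ)/def2-SVP, in electronic energy in the gas phase, moves the barrier, counted from the reactant at its lowest located minimum, by 0.7 kcal/mol, which counts as about the same. For the second single point, going from B3LYP-D3(BJ)/def2-SVP to B3LYP-D3(BJ)/def2-TZVP//B3LYP-D3(BJ)/def2-SVP, in electronic energy in the gas phase, moves the barrier, counted from the reactant at its lowest located minimum, by 0.3 kcal/mol, which counts as about the same. Outside that comparison, ωB97M-V/def2-TZVP, which benchmarks usually find more accurate, gives this step a barrier of 30.6 kcal/mol and a reaction energy of +19.5 kcal/mol on the same geometries.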